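Begin with the drawn structures, the view the forecaster had. It had the two reactants, the product, the bonds that change, the level and the medium; it had no number of any kind from the calculation, no barrier, no length, no bond order. Put yourself in that seat. Partner A is `C=[C:3](C)[CH:6]=O`, which bears C3 and C6, and partner B is `[CH2:2]=[C:1](N)O`, which bears C1 and C2. Look at partner B: C1 carries the amino group and the hydroxy group, and a double bond joins it to C2, a methylene end. Now partner A: C3 carries a methyl group, a methylene end by a double bond, and the formyl carbon C6. And the product? C2 now stands on C3, and the formyl carbon C6 stands on C1, which still holds its amino and hydroxy groups. So the C3-C2 bond forms, the C6-C1 bond forms, C3-C6 breaks, and C1-C2 drops to a single bond. C3 keeps its methyl group and its methylene end.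

What would you make of that with only a pencil? The forecaster pictured a ring of four atoms, with C6 passing from C3 to C1. It reasoned that such a ring could not profit from well-aligned cyclic overlap of orbitals, and it expected a barrier above that of a simple pericyclic step. The forecaster thought that the amino and hydroxy groups on C1 would help somewhat. From these lines the forecaster reasoned toward a single figure for the barrier. The forecaster expected the reaction to release energy, which should pull the transition state toward the reactants. Yet the transfer of a heavy atom should keep it near the middle, so the forecaster concluded that the transition state would be central. The forecaster expected the breaking C3-C6 bond to be stretched and the forming C6-C1 bond to be slightly longer still.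

What does the calculation give? The saddle point has a single imaginary frequency of 835i cm-1, and the path runs in one stage. Take the bond that C6 leaves. The optimised structure has C3-C6 at 1.48 Å at the reactant end of the path, then C3-C6 at 1.65 Å at the transition state. The forecast of 2.05 Å for C3-C6 came out 0.40 Å too long. Turn to the bond that C6 is heading for. The path ends with C6-C1 at 1.54 Å at the product end of the path, and the calculation also has C6-C1 at 1.67 Å at the transition state. On that bond, the forecast of 2.15 Å for C6-C1 came out 0.48 Å too long. Set side by side, C6-C1 at the transition state, 1.67 Å, and C3-C6, 1.65 Å, are about the same. The third bond joins C2 to C3. Its final value is C3-C2 at 1.51 Å at the product end of the path, and the structure at the saddle has C3-C2 at 2.00 Å at the transition state. C3-C2 at the transition state, 2.00 Å, is longer than C6-C1, 1.67 Å.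

Now the look of the transition state. The bond orders are of Wiberg's kind, in the IAO basis, at B3LYP-D3(BJ)/def2-SVP. How far has each bond come? The structure carries a C6-C1 bond order of 0.72 at the transition state, a C3-C6 bond order of 0.76 and a C3-C2 bond order of 0.42. The fourth changing bond shows a C1-C2 bond order of 1.08. Bond by bond, C6-C1 stands at 78% of its change in bond order, and C3-C6 stands at 28% of its change in bond order. For the third, C3-C2 stands at 41% of its change in bond order. The three forming and breaking bonds have made 49% of their change in bond order on average. The blind forecast that the transition state would be central holds: this is a central transition state. Within that structure, C6-C1 is further along than C3-C2 at the transition state, and at the transition state, C6-C1 is further along than C3-C6. Along the path C6-C1 changes before C3-C6.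

Which pair of frontier orbitals lies closer? The calculation places the HOMO of partner B at -5.7 eV at B3LYP-D3(BJ)/def2-SVP and the LUMO of partner A at -1.8 eV at B3LYP-D3(BJ)/def2-SVP. The gap from the HOMO of partner B to the LUMO of partner A at B3LYP-D3(BJ)/def2-SVP, 3.9 eV, is smaller than the gap from the HOMO of partner A to the LUMO of partner B at B3LYP-D3(BJ)/def2-SVP, 8.2 eV.

How high is the climb, then? Barriers are counted from the complex of the two partners; unless something else is named they are given in electronic energy, in the gas phase, at ωB97M-V/def2-TZVP//B3LYP-D3(BJ)/def2-SVP. Reshaping the molecules comes at a price, and the calculation asks for 33.3 kcal/mol of electronic energy to distort partner A into its transition-state shape at B3LYP-D3(BJ)/def2-SVP in the gas phase. The other partner needs 33.7 kcal/mol of electronic energy to distort partner B into its transition-state shape at B3LYP-D3(BJ)/def2-SVP in the gas phase. Set against these stands an electronic interaction energy of -4.8 kcal/mol between the two distorted partners at the transition state at B3LYP-D3(BJ)/def2-SVP in the gas phase. One count of the climb comes to a 62.3 kcal/mol barrier in electronic energy above the separated molecules at B3LYP-D3(BJ)/def2-SVP in the gas phase. The other count gives a 74.7 kcal/mol barrier in electronic energy above the complex of the two partners at ωB97M-V/def2-TZVP//B3LYP-D3(BJ)/def2-SVP in the gas phase. The blind forecast of 42.0 kcal/mol for the barrier in electronic energy above the complex of the two partners at ωB97M-V/def2-TZVP//B3LYP-D3(BJ)/def2-SVP in the gas phase came out 32.7 kcal/mol too low.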